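`CO[C:4]1=[C:3](OC(C)=O)[CH2:2][N:7]=[N:9][CH2:1]1`

C2-N7 and C1-N9 are the two bonds that have to break in this reaction: `CO[C:4]1=[C:3](OC(C)=O)[CH2:2][N:7]=[N:9][CH2:1]1>>CO[C:4]([C:3](OC(C)=O)=[CH2:2])=[CH2:1].[N:7]#[N:9]`. As drawn, from left to right, this step is a retro-Diels-Alder loss of dinitrogen from a 3,6-dihydropyridazine to a diene.

Start with the reactant, `CO[C:4]1=[C:3](OC(C)=O)[CH2:2][N:7]=[N:9][CH2:1]1`. It is a ring of six atoms, and going round it from C1 the order is C1, C4, C3, C2, N7, N9, and back to C1. The ring holds two double bonds: C3-C4 between two carbons and N9-N7 between the two nitrogens. The remaining two ring atoms, C1 and C2, are methylene carbons, each carrying two hydrogens and nothing else. C1 links C4 to N9, and C2 links C3 to N7.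

The substituents sit on the carbon-carbon double bond. C4 carries a methoxy group, and C3 carries an acetoxy group, attached through its oxygen. C1 therefore stands next to the methoxy-bearing carbon, and C2 next to the acetoxy-bearing carbon. The two breaking bonds are not the same bond as drawn, although each joins a methylene carbon to a nitrogen.

Now follow the electrons' bookkeeping across the arrow. With C2-N7 and C1-N9 broken, the ring is open and comes apart into two molecules. The two nitrogens leave as `[N:7]#[N:9]`, and N9-N7 ends as the triple bond of that molecule. The four carbons stay joined as a chain, in the order C2, C3, C4, C1. C2-C3 rises to a double bond. C4-C1 rises to a double bond. C3-C4 drops to a single bond. The product is the diene `[CH2:1]=[C:4](OC)[C:3](=[CH2:2])OC(C)=O`, with the methylene carbons C1 and C2 at its two ends and the methoxy and acetoxy groups on its two inner carbons.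

Nothing new is joined in this step: apart from the two bonds that break, every change is one of bond order between atoms already linked. The bonds inside the methoxy and acetoxy groups stay off the list of changes.

At the saddle point, how much of the breaking of C2-N7 and C1-N9 has happened?

How far a bond has come means the share that it has made of its change in Wiberg bond order between the path's two ends; energies are electronic, at B3LYP-D3(BJ)/def2-SVP, in the gas phase, counted from the minimum at the reactant end of the path. 9.1 kcal/mol up to the saddle point, -38.8 kcal/mol from end to end of the path. The saddle point in numbers: C2-N7 1.76 Å (bond order 0.65) and C1-N9 1.84 Å (bond order 0.60). At the saddle point the two breaking bonds have come 35% of their way on the mean; its class, 274 steps computed alike, has a median of 38%, with eight of ten from 35% to 41%: this step lies at the lower edge of that span, within a point of its end. Up to a reaction energy of -31.5 kcal/mol, their median, these steps make up the more downhill half, with saddle points at a median of 38%; the other half at 39%: within a point of each other: in this class the two halves do not part; this step is of the more downhill half. Beside two other classes computed alike, from the most downhill on, each with its median reaction energy and the median of how far the bonds have come at its saddle points: this step's own class, 274 steps: -31.5 kcal/mol, 38%; 90 steps of the kind a Wolff rearrangement: -23.2 kcal/mol, 40%; 58 steps of the kind a 1,5-electrocyclisation of a vinyldiazo compound to a 3H-pyrazole: -2.4 kcal/mol, 41%. Within 3 points of the median of this step's class: there lie eight of ten or more of its steps, and so much a next step of the class has to allow for. At the more reliable ωB97M-V/def2-TZVP the median reaction energy for the Wolff rearrangement would be about -33 kcal/mol in place of -23.2 kcal/mol. At ωB97M-V/def2-TZVP the median reaction energy for the 1,5-electrocyclisation of a vinyldiazo compound to a 3H-pyrazole would be about -9 kcal/mol in place of -2.4 kcal/mol.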